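Start with the ring of atoms in which the bonds change, and read it off the reaction as drawn: `C[Se@@:2]([CH2:3][C:5](c1ccccc1F)=[CH2:6])=[O:4]>>C[Se:2][O:4][CH2:6][C:5](c1ccccc1F)=[CH2:3]`. The step drawn here, read from left to right, is a [2,3]-sigmatropic rearrangement of an allylic sulfoxide or selenoxide (the Mislow-Evans type).

Which atoms make up that ring? Five of them: Se2, C3, C5, C6 and O4. At the saddle point they form a ring of five atoms, and you can walk round it by the labels: Se2 to C3, C3 to C5, C5 to C6, C6 to O4, and O4 back to Se2.

Now take the left side of the arrow. What do you see at selenium? Se2 carries three groups as drawn: a methyl group, the oxygen O4 through a double bond, and the methylene carbon C3. The selenium is drawn as a stereocentre. From C3 the chain runs on to C5, and C5 is joined by a double bond to the terminal methylene carbon C6.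

And the right side? Se2 still carries its methyl group, and a single bond joins it to O4. O4 is bonded to C6, C6 to C5, and C5 to C3 by a double bond, and C3 is now the terminal methylene carbon. The selenium has no stereo mark here. Neither side shows a formal charge.

What has changed between the two? One bond forms and one breaks. C6-O4 is the new bond, and C3-Se2 breaks. Three further bonds change their order: C5-C3 rises to a double bond, C6-C5 drops to a single bond, and Se2-O4 drops to a single bond. You can put it this way: the three-carbon unit is attached through C3 on the left and through C6 on the right, where O4 stands between it and the selenium.

What does this step bear at its reacting atoms? C5 bears an aryl group, a phenyl ring with a fluorine on the ring carbon next to the one bonded to C5, the ortho position. C3 and C6 each carry two hydrogens on both sides of the arrow, and no other group. The methyl group stays on Se2 throughout.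

At B3LYP-D3(BJ)/def2-SVP in the gas phase: electronic energies, counted from the minimum at the reactant end of the path; a bond's progress is the share made of its change in Wiberg bond order between the path's two ends. The step has a barrier of 9.7 kcal/mol and a reaction energy of -17.9 kcal/mol. The saddle point has C6-O4 at 2.07 Å (bond order 0.36) and C3-Se2 at 2.46 Å (bond order 0.44). 40%: so far, on the mean, the two forming and breaking bonds have come at the saddle point; over 43 steps of the class, computed alike, the median is 45%, and the middle eight tenths run from 39% to 48%: this step lies at the lower edge of that span, within a point of its end. Cut in two at their median reaction energy, -10.6 kcal/mol, these steps part so: the more downhill half has its saddle points at a median of 42%, the other half at 47%: in this class the bonds have come less far at the saddle points of the more downhill steps; this step is of the more downhill half. Its class beside two others computed alike, in the order of their median reaction energies; each gives that median and the median of how far the bonds have come at the saddle points: 248 steps of the kind a 1,3-dipolar cycloaddition of a diazo compound to an alkyne: -44.2 kcal/mol, 26%; this step's own class, 43 steps: -10.6 kcal/mol, 45%; 34 steps of the kind a [2+2] cycloreversion of a cyclobutanone to a ketene and an alkene: +22.7 kcal/mol, 52%. Within 6 points of the median of this step's class: there lie eight of ten or more of its steps, and so much a next step of the class has to allow for; less far the more downhill that next step is. With the geometries unchanged, a better level, ωB97M-V/def2-TZVP, gives this step a barrier of 17.6 kcal/mol and a reaction energy of -12.9 kcal/mol. At ωB97M-V/def2-TZVP the median reaction energy for this step's class would be about -2 kcal/mol in place of -10.6 kcal/mol.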